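What could the forecaster see, and what could it not? It had the drawn reaction, `C=[C:2](CC(C)N)[CH:9]=[O:5]>>[O+:5]#[C-:9].C=[CH:2]CC(C)N`, and it had no number. Reading the left side, C2 carries a methylene end through its double bond, a short chain that ends in a carbon bearing a methyl and an amino group, and the aldehyde carbon C9. C9 holds H9 and O5. On the right side, the former H9 sits on C2, C9 and O5 leave as carbon monoxide, and the alkene keeps the chain. Three bonds are at stake: C2-H9 forms, C9-H9 breaks and C2-C9 breaks. What the drawing withholds is the whole path: how high the climb is, how long these bonds are at the top, and how far each has come there.

The forecaster pictured one event, with H9 bridging a tight triangle of C2, C9 and H9. It reasoned that this would be costly because the hydrogen would have to move through a strongly bent geometry. It also reasoned that the carbon-carbon bond would have to be largely broken before carbon monoxide could form its strong triple bond. The forecaster thought that conjugation between the alkene and the carbonyl should ease the cost somewhat. It judged that the aminoalkyl chain would be too remote to help or hinder much. For the migrating hydrogen, the forecaster expected a place closer to C9 than to C2, yet well on its way. It expected C9-H9 to be stretched and C2-H9 to be formed in good part. The forecaster reasoned that the heavy atoms would have reorganised a great deal by the saddle point, and it concluded that the transition state should be central.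

What has to be established, then, before any of this can be tested? There must be a saddle point joining these structures. The calculation locates one with a single imaginary frequency of 1736i cm-1, and the path has a single stage. Which motion does that mode carry? C2-H9 makes up 92% of the stretching of the three forming and breaking bonds in the imaginary mode, while C9-H9 makes up 4% of the stretching of the three forming and breaking bonds in the imaginary mode and C2-C9 makes up 3% of the stretching of the three forming and breaking bonds in the imaginary mode.

Next, the energies, and any energy needs its convention: unless something else is named, an energy here is an electronic energy at ωB97M-V/def2-TZVP on geometries from B3LYP-D3(BJ)/def2-SVP in the gas phase, and a barrier is counted from the minimum at the reactant end of the path. How do the two ends of the path compare? The calculation reports a reaction energy in electronic energy between the minima at the two ends of the path at ωB97M-V/def2-TZVP//B3LYP-D3(BJ)/def2-SVP in the gas phase that comes to 5.0 kcal/mol. And how high is the climb between them? The computed answer is a 91.3 kcal/mol barrier in electronic energy above the minimum at the reactant end of the path at ωB97M-V/def2-TZVP//B3LYP-D3(BJ)/def2-SVP in the gas phase. The blind forecast of 72.0 kcal/mol for the barrier in electronic energy above the minimum at the reactant end of the path at ωB97M-V/def2-TZVP//B3LYP-D3(BJ)/def2-SVP in the gas phase came out 19.3 kcal/mol too low.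

Now the geometry of the top, one bond at a time. C9-H9 breaks in this step, so a sceptic asks for its length at both points. The optimised structures have C9-H9 at 1.12 Å at the reactant end of the path and C9-H9 at 1.11 Å at the transition state. The forecast of 1.28 Å for C9-H9 came out 0.17 Å too long.

C2-H9 forms in this step. How close has H9 come to C2? The calculation finds C2-H9 at 1.10 Å at the product end of the path and C2-H9 at 1.65 Å at the transition state. The forecast of 1.42 Å for C2-H9 came out 0.23 Å too short.

The third bond, C2-C9, also breaks. Its computed values are C2-C9 at 1.49 Å at the reactant end of the path and C2-C9 at 2.03 Å at the transition state.

Lengths alone leave one question open: how far has each bond come? That takes a measure, and here the charges are IAO charges and the bond orders are of Wiberg's kind, in the IAO basis, at B3LYP-D3(BJ)/def2-SVP. The transition state has a bond order of 0.10 for C2-H9 at the transition state, a bond order of 0.78 for C9-H9 and a bond order of 0.65 for C2-C9. The carbon-oxygen bond appears with a bond order of 2.09 for C9-O5. What of the charges on the three atoms around the triangle? The hydrogen appears as H9 with a charge of 0.08 e at the reactant end of the path and H9 with a charge of 0.28 e at the transition state. Its old partner appears as C9 with a charge of 0.25 e at the reactant end of the path and C9 with a charge of 0.15 e at the transition state. Its new partner appears as C2 with a charge of -0.02 e at the reactant end of the path and C2 with a charge of -0.13 e at the transition state.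

What remains is to put the bond orders on a common scale. C2-H9 has made 11% of its change in bond order. C9-H9 has made 13% of its change in bond order. C2-C9 has made 38% of its change in bond order. On average the three forming and breaking bonds stand at 21% of their change in bond order. The blind forecast that the transition state would be central does not hold: the saddle point is early.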